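`C[N+:5]([CH-:9][C:6](CC#N)=[CH2:8])=[CH2:1]`

Let us start at the board with the atoms that react. N5 carries a methyl group and a formal positive charge, and it is double-bonded to a methylene end, C1. Its third neighbour, C9, is a carbon with one hydrogen and a formal negative charge. C9 is joined to C6, which bears a methylene group with a cyano group on it and is double-bonded to another methylene end, C8. Here is the step as drawn: `C[N+:5]([CH-:9][C:6](CC#N)=[CH2:8])=[CH2:1]>>C[N:5]1[CH:9]=[C:6](CC#N)[CH2:8][CH2:1]1`.

Reading across the arrow, C1-C8 forms. N5-C1 drops to a single bond, C6-C8 drops to a single bond, and C9-C6 rises to a double bond. The molecule on the right holds a five-membered ring with the nitrogen in it.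

As drawn, from left to right, this step is a 1,5-electrocyclisation of a C-vinyl azomethine ylide.

Now we can ask how high the saddle point of this closure stands. From where do we count it? And how far does the number move when the structures stay as they are and the level of theory changes?

We need a convention for the board, and here it is: energies are given in electronic energy at ωB97M-V/def2-TZVP//B3LYP-D3(BJ)/def2-SVP in the gas phase, unless something else is named, and a barrier is counted from the reactant at its lowest located minimum. The calculation has a barrier of 11.0 kcal/mol in electronic energy above the reactant at its lowest located minimum at ωB97M-V/def2-TZVP//B3LYP-D3(BJ)/def2-SVP in the gas phase.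

Let us take the starting point next. The minimum at the reactant end of the path is a zero of its own, and counting from it we write down a barrier of 11.0 kcal/mol in electronic energy above the minimum at the reactant end of the path at ωB97M-V/def2-TZVP//B3LYP-D3(BJ)/def2-SVP in the gas phase.

Now we leave the geometries alone and go through the levels side by side. Keeping the structures of the saddle point and of the minima on both sides as B3LYP-D3(BJ)/def2-SVP gave them, the barrier in electronic energy above the reactant at its lowest located minimum in the gas phase is 11.5 kcal/mol at B3LYP-D3(BJ)/def2-SVP, 11.7 kcal/mol at M06-2X/6-311+G(d,p), 10.5 kcal/mol at M06-2X/6-31G(d), 11.4 kcal/mol at PBE0-D3(BJ)/def2-TZVP and 11.0 kcal/mol at ωB97M-V/def2-TZVP.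

We can also set two of these against the level that made the geometries. In electronic energy in the gas phase, the change from B3LYP-D3(BJ)/def2-SVP to M06-2X/6-311+G(d,p)//B3LYP-D3(BJ)/def2-SVP moves the barrier, counted from the reactant at its lowest located minimum, by 0.2 kcal/mol, which counts as about the same. In electronic energy in the gas phase, the change from B3LYP-D3(BJ)/def2-SVP to PBE0-D3(BJ)/def2-TZVP//B3LYP-D3(BJ)/def2-SVP moves the barrier, counted from the reactant at its lowest located minimum, by 0.1 kcal/mol, which counts as about the same.

Where does the step lead? It leads to the ring on the right of the arrow, and we can close with the energy of getting there.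

The step has a reaction energy of -38.6 kcal/mol in electronic energy between the minima at the two ends of the path at B3LYP-D3(BJ)/def2-SVP in the gas phase.

The step has a reaction energy of -44.4 kcal/mol in electronic energy between the minima at the two ends of the path at ωB97M-V/def2-TZVP//B3LYP-D3(BJ)/def2-SVP in the gas phase.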